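`COC(=O)[C:3]([C:2](C)=[CH2:5])=[CH2:4].FC(F)C[CH:7]=[O:1]`

Let us begin with the ring of six reacting atoms at the saddle point: C5, C2, C3, C4, O1 and C7. On the board we write the step as drawn, `COC(=O)[C:3]([C:2](C)=[CH2:5])=[CH2:4].FC(F)C[CH:7]=[O:1]>>COC(=O)[C:3]1=[C:2](C)[CH2:5][C@H:7](CC(F)F)[O:1][CH2:4]1`. The molecule on the left carries the ester group on C3 and a methyl group on C2, with methylene ends at C4 and C5. The other molecule is an aldehyde, with C7 double-bonded to O1 and a difluoroethyl chain on C7. The step drawn here, read from left to right, is a hetero-Diels-Alder reaction of a diene with a heterodienophile.

Now we read the drawing bond by bond. Two bonds form: C5-C7 is one new bond and C4-O1 is the other. In the same step C5-C2, C3-C4 and C7-O1 each drop to a single bond, and C2-C3 rises to a double bond. The drawn product is a six-membered ring that holds O1, with the ester group and the methyl group on its double bond.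

The saddle point is endo in shape. It and the minima on both sides are optimised at B3LYP-D3(BJ)/def2-SVP, and each other level is a single point on those geometries. So we have two questions for the board. How high is the barrier at each level? And how far does the number differ from one level to the next? Energies are given in electronic energy at B3LYP-D3(BJ)/def2-SVP in the gas phase and a barrier is counted from the separated molecules, unless something else is named.

We start where the geometries were found, and the calculation gives a barrier of 13.0 kcal/mol in electronic energy above the separated molecules at B3LYP-D3(BJ)/def2-SVP in the gas phase. For the whole step we have a reaction energy that comes to -35.5 kcal/mol in electronic energy between the separate, relaxed molecules of the two sides at B3LYP-D3(BJ)/def2-SVP in the gas phase.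

Let us take B3LYP/6-31G(d) next. On those geometries we get a barrier of 20.9 kcal/mol in electronic energy above the separated molecules at B3LYP/6-31G(d)//B3LYP-D3(BJ)/def2-SVP in the gas phase. The whole step stands at a reaction energy that comes to -29.3 kcal/mol in electronic energy between the separate, relaxed molecules of the two sides at B3LYP/6-31G(d)//B3LYP-D3(BJ)/def2-SVP in the gas phase. With B3LYP-D3(BJ)/def2-SVP as the reference, B3LYP/6-31G(d)//B3LYP-D3(BJ)/def2-SVP gives a barrier, counted from the separated molecules, that is 7.9 kcal/mol higher, in electronic energy in the gas phase.

We keep the basis set and write up M06-2X/6-31G(d). Here we find a barrier of 15.6 kcal/mol in electronic energy above the separated molecules at M06-2X/6-31G(d)//B3LYP-D3(BJ)/def2-SVP in the gas phase. Beside it on the board goes a reaction energy that comes to -40.6 kcal/mol in electronic energy between the separate, relaxed molecules of the two sides at M06-2X/6-31G(d)//B3LYP-D3(BJ)/def2-SVP in the gas phase. With B3LYP-D3(BJ)/def2-SVP as the reference, M06-2X/6-31G(d)//B3LYP-D3(BJ)/def2-SVP gives a barrier, counted from the separated molecules, that is 2.6 kcal/mol higher, in electronic energy in the gas phase.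

One level remains for us, ωB97M-V/def2-TZVP. On the same geometries we write down a barrier of 18.3 kcal/mol in electronic energy above the separated molecules at ωB97M-V/def2-TZVP//B3LYP-D3(BJ)/def2-SVP in the gas phase. For the whole step it has a reaction energy that comes to -35.0 kcal/mol in electronic energy between the separate, relaxed molecules of the two sides at ωB97M-V/def2-TZVP//B3LYP-D3(BJ)/def2-SVP in the gas phase. With B3LYP-D3(BJ)/def2-SVP as the reference, ωB97M-V/def2-TZVP//B3LYP-D3(BJ)/def2-SVP gives a barrier, counted from the separated molecules, that is 5.3 kcal/mol higher, in electronic energy in the gas phase.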